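`N#CC[C:9]#[N+:1][S-:5].C[C:2](C)=[CH:8]C=O>>C[C:2]1(C)[C:9](CC#N)=[N:1][S:5][C@H:8]1C=O`

`C[C:9]#[N+:1][S-:5].C[C:2](C)=[CH:8]C=O>>C[C:9]1=[N:1][S:5][C@H:8](C=O)[C:2]1(C)C`

Read from left to right, both reactions drawn here are of one class: each is a 1,3-dipolar cycloaddition of a nitrile sulfide to an alkene.

The single change between the cyanomethyl member and the methyl member is the group on C9: a cyanomethyl group in the one, a methyl group in the other. C9 is itself a reacting atom, so the changed group sits directly on an atom that gains a bond. In the cyanomethyl member, the atom attached to C9 is a methylene carbon, which carries the cyano group. In each member C9 is triply bonded to N1, which bears a formal positive charge, and N1 is bonded to S5, which bears a formal negative charge. The alkene is the same molecule in both reactions, an unsaturated aldehyde: C2 carries two methyl groups and is double-bonded to C8, and C8 carries a hydrogen and the formyl group. Two bonds form, C9-C2 and S5-C8, and none breaks. C2-C8 drops to a single bond, and C9-N1 is a double bond in the products. Each product holds a five-membered ring of three carbons, one nitrogen and one sulfur, with no formal charges. There C9 keeps the changed group, C2 its two methyl groups, and C8 the formyl group and its hydrogen.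

All barriers here are electronic energies from one level, B3LYP-D3(BJ)/def2-SVP; two barriers that lie 1.0 kcal/mol or less apart count as too close to call; one set of geometries, from the gas phase, serves both media; the zero of both barriers is the separated molecules.

In the gas phase, the cyanomethyl member has a barrier of 2.6 kcal/mol and the methyl member one of 5.8 kcal/mol: the cyanomethyl member has the lower one, by 3.2 kcal/mol.

In a conductor-like polarizable continuum model of toluene one finds a barrier of 4.6 kcal/mol for the cyanomethyl member and of 7.7 kcal/mol for the methyl member: the two lie 3.1 kcal/mol apart, and the cyanomethyl member has the lower barrier.

With the change of medium the cyanomethyl member's barrier moves by +2.0 kcal/mol and the methyl member's by +1.9 kcal/mol; with its sign, as the methyl member's barrier less the cyanomethyl member's, the gap reads +3.2 kcal/mol and then +3.1 kcal/mol: a move of 0.1 kcal/mol.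

Over 522 counted pairs, made of 364 reactions of this class, a single barrier moves by a median of 1.5 kcal/mol, the gap of a pair by a median of 0.3 kcal/mol, signs left aside; eight of ten gaps keep within 0.6 kcal/mol; the order that is called in the gas phase, in 284 pairs, stands in the conductor-like model of toluene in 258, is turned round in none and is too close to call in 26; this pair is among those counted.

Where a further pair of the class comes in, the gap in the gas phase carries over to the conductor-like model of toluene as it is, within 0.6 kcal/mol in eight cases of ten; a barrier by itself moves by 1.5 kcal/mol in the median, at least twice as far as a gap (0.3 kcal/mol); these numbers are on the change of medium alone, not on how true the continuum model is.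

This pair's gap moves by 0.1 kcal/mol, within the 0.6 kcal/mol that eight of ten keep; the pair's order holds: the cyanomethyl member has the lower barrier in the gas phase and in the conductor-like model of toluene.

How often such an estimate holds was counted on some computed cases of the class; for further cases it may hold less often.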